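For the step `c1ccc([C:8]2=[CH:3][C@H:6]3[CH:4]=[CH:5][C@@H:11]2[CH2:1][CH2:10]3)nc1>>c1ccc(-[c:8]2[cH:11][cH:5][cH:4][cH:6][cH:3]2)nc1.[CH2:1]=[CH2:10]`, which bonds change, where does the transition state lie, and how high is the barrier?

C11 is a bridgehead carbon: it is bonded to C5, to C1 and to C8, and C8 bears the pyridyl ring. C6 is the other bridgehead, bonded to C3, C4 and C10, and it has no such group next to it: C3 and C4 carry only hydrogen. C1 and C10 are methylene carbons, and they form the saturated bridge between C11 and C6. The ring double bonds are drawn at C3-C8 and C5-C4. The bonds that break are C11-C1 and C6-C10, and C10-C1 rises to a double bond in the ethylene that leaves. The remaining carbons C8, C3, C6, C4, C5 and C11 end as a benzene ring with the pyridyl group still on C8.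

The step drawn here, read from left to right, is a retro-Diels-Alder loss of an alkene from a bicyclooctadiene to an arene.

The forecaster reasoned that the cost of the barrier should lie in stretching two carbon-carbon bonds at once. The forecaster reasoned that the pyridyl group could slightly stabilise radical or charge character at C8 as C11-C1 stretched, so C11-C1 should run marginally ahead of C6-C10; the premise is mistaken, since stretching C11-C1 puts such character on C11, C3 and C4, not on C8. The forecaster pictured a concerted passage through a single transition state with no intermediate. The forecaster expected a strongly exothermic step, and it reasoned that the transition state should therefore be early.

Unless something else is named, barriers are counted from the minimum at the reactant end of the path and given in electronic energy, in the gas phase, at B3LYP-D3(BJ)/def2-SVP. The charges are IAO charges and the bond orders are of Wiberg's kind, in the IAO basis.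

The two bonds to watch are C11-C1 and C6-C10: at 25% of the stretch of the path in which the bonds change, the electronic energy at B3LYP-D3(BJ)/def2-SVP in the gas phase is 22.8 kcal/mol above the minimum at the reactant end of the path, with C11-C1 at 1.87 Å (bond order 0.74), C6-C10 at 1.97 Å (0.70).

Where does the transition state lie? 44% of the stretch of the path in which the bonds change lies before the transition state.

For its height, the calculation gives a 35.1 kcal/mol barrier at ωB97M-V/def2-TZVP//B3LYP-D3(BJ)/def2-SVP in the gas phase, in electronic energy, above the minimum at the reactant end of the path. The path's own figure is a 29.0 kcal/mol barrier at B3LYP-D3(BJ)/def2-SVP in the gas phase, in electronic energy, above the minimum at the reactant end of the path. The blind forecast of 31.0 kcal/mol for the barrier in electronic energy above the minimum at the reactant end of the path at B3LYP-D3(BJ)/def2-SVP in the gas phase proved 2.0 kcal/mol too high, which counts as a hit.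

On the position of the transition state, the blind forecast that the transition state would be early does not hold: the two breaking bonds have made 50% of their change in bond order at the transition state, on average: by that measure (under 40% early, over 60% late) it is central; where it lies on the way, in per cent of the stretch, is another measure.

Do C11-C1 and C6-C10 change together or one after the other? C11-C1 is half changed at 45% of the stretch of the path in which the bonds change, and C6-C10 is half changed at 43% of that stretch. The blind forecast that C11-C1 would change before C6-C10 along the path stays open: the calculation does not settle it.

As for the shape of the path, the forecast that the path would run in one stage holds: along the path the bonds change in one stage.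

Then come C11-C1 and C6-C10 once more: at 73% of the stretch of the path in which the bonds change, the electronic energy at B3LYP-D3(BJ)/def2-SVP in the gas phase is 19.4 kcal/mol above the minimum at the reactant end of the path, with C11-C1 at 2.36 Å (bond order 0.16), C6-C10 at 2.42 Å (0.14).

At 73% of that stretch the path is not yet at its end: the energy there lies 25.4 kcal/mol above the minimum at the product end of the path. The step has a -6.0 kcal/mol reaction energy at B3LYP-D3(BJ)/def2-SVP in the gas phase, in electronic energy, between the minima at the two ends of the path.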